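Picture the forecaster looking at `C=[C:8]1C[CH:9]1[NH:3][C:6](C)=O` beside `[H]/[N:3]=[CH:9]/C[C:8](=C)[C:6](C)=O`. The forecaster thought at once of an acetyl carbon that would hand itself over from the nitrogen to a ring carbon. You can check the bookkeeping on the drawings yourself. In the reactant C6 is bonded to N3, and C8 and C9 are neighbours in a three-membered ring. In the product C6 is bonded to C8, the ring is open, and N3 and C9 share a double bond. So C6-C8 forms, C8-C9 breaks and C6-N3 breaks. Which atoms take part? C6, N3, C9 and C8, a ring of four atoms.

How did the reasoning go on? The forecaster pictured that four-membered arrangement as compact and demanding, one that would forbid good overlap at every centre at once. It reasoned that the nitrogen should be a poor leaving group here. The forecaster argued that C6 would have to give up the stabilisation of its amide before the new bond to C8 was well made, so the barrier should be high. It expected some relief from the opening of the small ring and from the conjugation developing in the product. For the geometry, the forecaster expected the forming bond to be long but clearly engaged. It expected the bond from C6 to N3 to be stretched beyond the length of an amide bond. The forecaster judged bond making and bond breaking to be about equally advanced, and it concluded that the transition state should be central.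

Now to the calculation, geometry first. At the saddle point the calculation gives 1.89 Å for C6-C8 and 1.72 Å for C8-C9 and 1.61 Å for C6-N3 at the transition state. What do bond orders mean here? A word on definitions: charges are IAO charges and bond orders are Wiberg bond orders in the IAO basis, at B3LYP-D3(BJ)/def2-SVP on the data set's geometries. With that settled, the calculation gives C6-C8 with a bond order of 0.48 at the transition state, C8-C9 with a bond order of 0.52 and C6-N3 with a bond order of 0.73. The bond that becomes the imine appears as C9-N3 with a bond order of 1.19. On how far each bond has changed: C6-C8 has made 49% of its change in bond order, C8-C9 has made 47% of its change in bond order, and C6-N3 has made 38% of its change in bond order. As an average, the three forming and breaking bonds have made 45% of their change in bond order on average. The calculation also gives a synchronicity of 0.93 at the transition state.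

How high is the saddle point? Before any energy you need the convention: what follows is electronic energy at B3LYP-D3/TZVP in the gas phase wherever nothing else is named, with each barrier counted from the reactant as the data set optimised it on its own. The saddle point and the energies, at B3LYP-D3/TZVP, come from the RGD1 data set, which assigned the saddle point to this reaction with a trained classifier and reports no path followed from it at a DFT level; ours, on the data set's geometries, are the bond orders and charges, at B3LYP-D3(BJ)/def2-SVP. The calculation gives a barrier in electronic energy at B3LYP-D3/TZVP in the gas phase (above the reactant as the data set optimised it on its own) that comes to 66.4 kcal/mol. For the two sides it gives a -11.6 kcal/mol reaction energy in electronic energy at B3LYP-D3/TZVP in the gas phase (between the molecules of the two sides, each as the data set optimised it on its own). For the way back it gives a reverse barrier of 78.0 kcal/mol in electronic energy at B3LYP-D3/TZVP in the gas phase (above the product as the data set optimised it on its own).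

Now the verdicts, item by item. On the forming bond: the blind forecast of 2.15 Å for C6-C8 at the transition state was 0.26 Å too long. On the bond between the acetyl carbon and the nitrogen: the forecast of 1.85 Å for C6-N3 was 0.24 Å too long. On the position of the saddle point: the blind forecast that the transition state would be central holds: the saddle point is central. On the barrier: the blind forecast of 46.0 kcal/mol for the barrier in electronic energy at B3LYP-D3/TZVP in the gas phase (above the reactant as the data set optimised it on its own) was 20.4 kcal/mol too low.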